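`C/[CH:2]=[CH:8]/OC(F)(F)F.Clc1ccc([C:7](=[O:6])[O:4][OH:5])cc1>>C[C@H:2]1[C@H:8](OC(F)(F)F)[O:5]1.Clc1ccc([C:7]([OH:6])=[O:4])cc1`

`C/[CH:2]=[CH:8]/CO.Clc1ccc([C:7](=[O:6])[O:4][OH:5])cc1>>C[C@@H:2]1[C@@H:8](CO)[O:5]1.Clc1ccc([C:7]([OH:6])=[O:4])cc1`

Read from left to right, both reactions drawn here are of one class: each is an epoxidation of an alkene by a peracid (the Prilezhaev reaction).

Both the trifluoromethoxy member and the hydroxymethyl member share one oxidant, a peracid whose carbonyl carbon C7 stands on a benzene ring with a chlorine atom at the opposite position. Its reacting chain runs from O6, doubly bonded to C7, through C7 to O4 and on to O5, which carries H5. The partner in both is an open-chain alkene with a double bond between C2 and C8: C2 bears a methyl group and one hydrogen, and C8 bears one hydrogen and the group that varies. These two substituents stand trans across the double bond. In both reactions C2-O5 and C8-O5 form, so O5 bridges the two alkene carbons. The O5-O4 bond breaks, the O5-H5 bond breaks, and H5-O6 forms. C2-C8 drops to a single bond, O4-C7 rises to a double bond, and C7-O6 drops to a single bond. The changed group sits directly on C8, an atom that gains a bond to O5. In the trifluoromethoxy member C8 carries an oxygen atom, which in turn carries a carbon with three fluorines; in the hydroxymethyl member C8 carries a methylene carbon with a hydroxyl group. No bond within the varied group forms or breaks. The products are an epoxide bearing the methyl group and the varied group, and the carboxylic acid with the same chlorinated ring, in which the former H5 sits on O6 and O4 is the carbonyl oxygen.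

All barriers here come from one level, B3LYP-D3(BJ)/def2-SVP, in the gas phase; the zero of both barriers is the separated molecules; gaps of 1.0 kcal/mol or less are left uncalled; each structure is optimised at B3LYP-D3(BJ)/def2-SVP, and the harmonic frequencies are computed on it at the same level; the free energies are for 298.15 K, each molecule taken as an ideal gas at 1 atm; at the saddle point the two molecules move as one: of two molecules' translation and rotation only one molecule's is left, and the free energy counts that loss where the electronic energy does not. The barriers in electronic energy are 11.2 kcal/mol for the trifluoromethoxy member and 5.7 kcal/mol for the hydroxymethyl member; the gap is 5.5 kcal/mol, and the lower barrier is the hydroxymethyl member's. The trifluoromethoxy member comes to a barrier of 22.8 kcal/mol in free energy, the hydroxymethyl member to one of 17.1 kcal/mol: the two lie 5.7 kcal/mol apart, and the hydroxymethyl member has the lower barrier. The change from electronic energy to free energy moves the trifluoromethoxy member's barrier by +11.6 kcal/mol and the hydroxymethyl member's by +11.4 kcal/mol; the hydroxymethyl member's barrier less the trifluoromethoxy member's makes a gap of -5.5 kcal/mol before the change and of -5.7 kcal/mol after, a move of 0.2 kcal/mol. For the 551 pairs counted in this class, which 404 reactions make up, a gap moves by 0.3 kcal/mol in the median where a barrier moves by 10.9 kcal/mol (sizes alone), and by 0.8 kcal/mol or less in eight pairs of ten; of the 390 pairs whose gap is called in electronic energy, the order is kept in free energy by 361, turned round by none and too close to call for 29; this pair is among those counted. When a further pair of the class is taken up, the gap in free energy is usually found within 0.8 kcal/mol of the gap in electronic energy; a barrier by itself moves by 10.9 kcal/mol in the median, at least twice as far as a gap (0.3 kcal/mol); these numbers leave aside how near the harmonic treatment comes to the truth. Worked on this pair: a move of 0.2 kcal/mol, within the 0.8 kcal/mol that eight of ten keep; the order of the two holds, with the hydroxymethyl member the lower in electronic energy as in free energy.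

How often such an estimate holds was counted on some computed cases of the class; for further cases it may hold less often.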